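A forecaster saw the structures, the two bonds that change, the level and the medium, and it saw no number of the calculation. The reaction as drawn is `C1(CCCCC1)C[C@@H]([N:8](CCC[CH2:9][Br:7])CC(O)=O)C(=O)N1[C@@H](CCC1)C(=O)NCC#Cc1c[nH]cn1>>C(NCC#Cc1nc[nH]c1)([C@H]1N(CCC1)C([C@@H](CC1CCCCC1)[N+:8]1(CCC[CH2:9]1)CC(O)=O)=O)=O.[Br-:7]`. Read left to right, the step is a cyclisation in which an amine displaces bromide from its own chain. In the reactant N8 is a tertiary amine nitrogen bearing a carboxymethyl group, a bromobutyl chain that ends at C9 and Br7, and a branched carbon with a cyclohexylmethyl group and an amide carbonyl. N8-C9 forms and C9-Br7 breaks. The product has a five-membered ring around a quaternary nitrogen, with bromide as a separate anion.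

The forecaster reasoned that charge separation would grow at the saddle point, with nothing in the gas phase to stabilise it. The tether of four carbons should bring the nitrogen lone pair near the back of C9-Br7 at small cost, though the attack angle would bend away from linear. The primary carbon C9 should favour displacement. The forecaster thought that the branched carbon on N8 would raise the barrier, and it thought the carboxymethyl and carbonyl groups would do the same by making N8 less basic. Hydrogens of the acid, the amide and perhaps the imidazole might reach the departing bromide and stabilise it. The forecaster reasoned that the reactant might hold some of these contacts, and it judged that only part of the benefit would lower the barrier. A barrier was expected from the balance of these effects. The forecaster expected C9-Br7 to be substantially stretched at the saddle point, and it reasoned that considerable ionisation would require this. The forecaster expected N8-C9 to be fairly advanced at the transition state and clearly longer than in the product.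

OrbMol v2 (a neural network potential) supplied both geometries and energies. Barriers count from the starting minimum, in gas-phase electronic energy. This step has a barrier of 27.9 kcal/mol. The blind guess of 23.0 kcal/mol for the barrier proved 4.9 kcal/mol too low. The step as a whole has a reaction energy of -6.6 kcal/mol, from start to end of the path, with the products together as an ion pair. One starting conformer underlies the barrier.

Bond orders are Wiberg's, computed with GFN2-xTB. The two changing bonds carry an N8-C9 bond order of 0.26 at the saddle and a C9-Br7 bond order of 0.60. The bond to bromine has a C9-Br7 length of 1.96 Å at the path's reactant end and a C9-Br7 distance of 2.42 Å at the saddle. The forecast of 2.55 Å for C9-Br7 ended up 0.13 Å too long. The new bond to nitrogen has N8-C9 measuring 1.52 Å at the path's end and an N8-C9 distance of 2.16 Å at the saddle point. The forecast of 2.05 Å for N8-C9 was 0.11 Å too short. The potential imitates ωB97M-V with def2-TZVPD.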